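The chloro member: `Cl[C:3]([CH:2]=[C:10]=[O:6])=[O:9].Cl[C:5]#[CH:1]>>Cl[c:3]1[cH:2][c:10](=[O:6])[cH:1][c:5](Cl)[o:9]1`. The trifluoromethyl member: `FC(F)(F)[C:3]([CH:2]=[C:10]=[O:6])=[O:9].Cl[C:5]#[CH:1]>>FC(F)(F)[c:3]1[cH:2][c:10](=[O:6])[cH:1][c:5](Cl)[o:9]1`. The pair shown is made of two reactions of a single class: from left to right as drawn, a [4+2] cycloaddition of an alpha-oxoketene with an alkyne to a 4H-pyran-4-one each time.

Same in both: the alkyne `[CH:1]#[C:5]Cl`, with its C5 and C1, and the chain C3-C2-C10 of the other partner. The left-hand side is two separate molecules each time: that alkyne plus `[O:6]=[C:10]=[CH:2][C:3](=[O:9])Cl` in the chloro member, that alkyne plus `[O:6]=[C:10]=[CH:2][C:3](=[O:9])C(F)(F)F` in the trifluoromethyl member. The right-hand side is one molecule, `[O:6]=[c:10]1[cH:2][c:3](Cl)[o:9][c:5](Cl)[cH:1]1` for the chloro member and `[O:6]=[c:10]1[cH:1][c:5](Cl)[o:9][c:3](C(F)(F)F)[cH:2]1` for the trifluoromethyl member, each with a six-membered ring of O9, C3, C2, C10, C1 and C5.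

For both members, the right-hand side has two new bonds, O9-C5 and C10-C1, and these close the ring. No bond is gone outright. O9-C3 drops to a single bond, C2-C10 drops to a single bond, and C3-C2 rises to a double bond. C5-C1 is a triple bond on the left and a double bond on the right.

The one group that changes stands on C3: a chlorine atom in the chloro member, the trifluoromethyl group in the trifluoromethyl member. C3 is the carbonyl carbon on the left and a ring carbon on the right. The group therefore sits on an atom whose bonds change, next to O9, one end of the new O9-C5 bond. The new C10-C1 bond is further off, with C2 between C3 and C10.

Which member has the lower, that is the more negative, reaction energy is said only for differences above 1.0 kcal/mol; both reaction energies are defined alike: the difference between the separate, relaxed molecules of the two sides, with the left-hand side subtracted; the same structures, optimised at B3LYP-D3(BJ)/def2-SVP, are used for both kinds of energy, and the harmonic frequencies come from that level; neither the level nor the medium changes: each number is a reaction energy at B3LYP-D3(BJ)/def2-SVP in the gas phase; each free energy is that of ideal gases at 1 atm and 298.15 K; where two molecules become one, the free motion of two is traded for vibration in one, and the entropy so lost puts the reaction energy in free energy above the electronic one. The reaction energies in electronic energy are -54.4 kcal/mol (the chloro member) and -66.7 kcal/mol (the trifluoromethyl member); the difference comes to 12.3 kcal/mol, and the lower value belongs to the trifluoromethyl member. For the reaction energy in free energy the calculation returns -36.9 kcal/mol for the chloro member and -48.8 kcal/mol for the trifluoromethyl member; the trifluoromethyl member's reaction energy is the lower of the two, by 11.9 kcal/mol. Subtracting the chloro member's reaction energy from the trifluoromethyl member's gives the energy of a formal exchange: the trifluoromethyl member's reaction forwards, the chloro member's backwards. As the kind of energy changes, the chloro member's reaction energy shifts by +17.5 kcal/mol, the trifluoromethyl member's by +17.9 kcal/mol: the difference goes from -12.3 kcal/mol to -11.9 kcal/mol, a change of 0.4 kcal/mol. From 229 reactions of this class 333 pairs were formed and counted: a pair's difference changes by a median of 0.5 kcal/mol, against 18.8 kcal/mol for a reaction energy alone, both as sizes; in eight pairs out of ten the change is 1.1 kcal/mol or less; a lower member is named in electronic energy in 217 pairs; in free energy that member stays lower in 201, gives way in none, and the call is too close in 16; that count includes this pair. In the case of one more pair from this class, take the difference as it stands in electronic energy and use that value in free energy: eight pairs out of ten stay within 1.1 kcal/mol; of the 217 ranked pairs the ranking survives in 201; single reaction energies are shifted at least twice as much, 18.8 kcal/mol against 0.5 kcal/mol in the median; what is measured is the change of the kind of energy, not the error of the harmonic treatment. This pair's own difference changes by 0.4 kcal/mol between the two settings, within the rule's 1.1 kcal/mol; and the trifluoromethyl member keeps the lower reaction energy from electronic energy to free energy.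

How often such an estimate holds was counted on some computed cases of the class; for further cases it may hold less often.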